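Two molecules, alike except for one group. In `COC(OC)[CH2:7][C:8]Cl` C7 carries the dimethoxymethyl group; in `c1coc([CH2:7][C:8][Cl:2])c1` C7 carries the 2-furyl group. Each C7 also holds two hydrogens, one of them H7, and is bonded to C8, a carbon joined to C7 and to chlorine and to nothing else.

The step as drawn, for the two members, is `COC(OC)[CH2:7][C:8]Cl>>COC(OC)/[CH:7]=[CH:8]\Cl` and `c1coc([CH2:7][C:8][Cl:2])c1>>c1coc(/[CH:7]=[CH:8]\[Cl:2])c1`. H7 passes from C7 to C8: H7-C8 forms, H7-C7 breaks, and C7-C8 rises to a double bond. The varied group therefore stands directly on an atom that loses a bond, and next to C8, the atom that gains one.

What does exchanging this one group do to the barrier? What happens at each transition state? Where does each step end?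

The barrier comes first. Unless the sentence names something else, read every energy as electronic energy at ωB97M-V/def2-TZVP on geometries from B3LYP-D3(BJ)/def2-SVP in the gas phase and every barrier as measured from the reactant at its lowest located minimum. For the one change in the structure, going from the dimethoxymethyl member to the 2-furyl member lowers the barrier in electronic energy above the reactant at its lowest located minimum at ωB97M-V/def2-TZVP//B3LYP-D3(BJ)/def2-SVP in the gas phase by 3.5 kcal/mol, from 11.5 kcal/mol to 8.0 kcal/mol.

Now the transition state of each member, taken bond by bond. By bond order is meant the Wiberg bond order in the IAO basis, by charge the IAO charge, at B3LYP-D3(BJ)/def2-SVP.

The varied group stands on C7, the carbon that H7 leaves. What has happened to H7-C7 at the saddle point? In the calculation, the share of its change in bond order that H7-C7 has made at the transition state of the dimethoxymethyl member, 47%, is larger than that at the transition state of the 2-furyl member, 40%.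

Then the bond at the other end of the hydrogen's path: how far has H7-C8 come? The share of its change in bond order that H7-C8 has made at the transition state of the dimethoxymethyl member, 45%, is larger than that at the transition state of the 2-furyl member, 36%.

Where does each saddle point lie along its path? Placed on the reaction coordinate, the transition state of the dimethoxymethyl member is central, and the transition state of the 2-furyl member is early.

Which charges at the saddle point set the two members apart? The atom that carries the group does: the charge on C7 at the transition state of the 2-furyl member, -0.18 e, is more negative than that at the transition state of the dimethoxymethyl member, -0.15 e. On the remaining reacting atoms, the two members are about the same in the charge on H7 and the charge on C8, all at the transition state.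

Where does each step end? Both drawn products have chlorine and the new hydrogen on C8, joined by a double bond to C7, which keeps the varied group. For these end points, the reaction energy in electronic energy between the reactant and the product, each at its lowest located minimum at ωB97M-V/def2-TZVP//B3LYP-D3(BJ)/def2-SVP in the gas phase for the 2-furyl member, -61.6 kcal/mol, is lower than that for the dimethoxymethyl member, -57.4 kcal/mol.

A second view of the two barriers closes the comparison: the barrier in electronic energy above the reactant at its lowest located minimum at B3LYP-D3(BJ)/def2-SVP in the gas phase for the dimethoxymethyl member, 11.8 kcal/mol, is higher than that for the 2-furyl member, 6.4 kcal/mol.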